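An allyl skeleton carries a cyclopentyl ring on its central carbon and an azide group on one end: `C1CCC([C:5](=[CH2:1])[CH2:2][N:4]=[N+:8]=[N-:6])C1>>C1CCC([C:5]([CH2:1][N:6]=[N+:8]=[N-:4])=[CH2:2])C1`.

As drawn, from left to right, this step is a [3,3]-sigmatropic shift of an allylic azide (Winstein rearrangement).

The molecules on the two sides of this step are the same, though atoms have changed places: the step is degenerate.

What sits at each reacting atom in the reactant? C5 holds the cyclopentyl ring, a five-membered carbocycle, and stands between two methylene carbons. C1 is the terminal methylene, joined to C5 by a double bond. C2 is joined to C5 by a single bond and bears the azide chain through N4. N8 is the central nitrogen of that chain, with the positive formal charge, and N6 is its terminal nitrogen, with the negative one.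

Which bonds change? N6-C1 forms and N4-C2 breaks. C2-C5 rises to a double bond, and C5-C1 drops to a single bond.

What is new in the product? C1 now bears the azide chain through N6, N4 is the terminal nitrogen with the negative formal charge, and C2 is the methylene end of the double bond.

Measured from the reactant at its lowest located minimum, the two barriers share one level, B3LYP-D3(BJ)/def2-SVP in the gas phase, which also gave geometries and harmonic frequencies; in this class one molecule passes through the saddle point.

Zero-point energy is what a molecule's vibrations keep at absolute zero; a barrier takes in its change from starting point to saddle point.

This step's barrier is 25.0 kcal/mol in electronic energy and 23.8 kcal/mol with zero-point energy: a correction of -1.2 kcal/mol.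

Over 141 counted steps of the class: a median correction of -1.3 kcal/mol, -1.6 kcal/mol to -1.1 kcal/mol for four in five; this step's correction lies inside that range.

To estimate a further step of this class, take 1.3 kcal/mol off its electronic barrier and expect to be within 0.3 kcal/mol, as for at least four in five counted steps.

Here: 23.7 kcal/mol with the median correction, 23.8 kcal/mol by the calculation: 0.1 kcal/mol apart, inside the margin.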